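Which bonds have to be made and which have to be broken? Read them off the reaction as drawn: `[H]/N=[C:4](/C#N)[C:6](=[O:2])[N:5](C)O>>[O+:2]#[C-:6].[H]/N=[C:4](/C#N)[N:5](C)O`. This step forms one bond, N5-C4, and breaks two, C6-C4 and N5-C6, while C6-O2 is drawn double on the left and triple on the right. By its class are meant the steps of two public data sets, computed anew, that share its pattern of bonds formed, broken and changed in order between the same elements.

What are you looking at on the left? The reactant `[H]/N=[C:4](/C#N)[C:6](=[O:2])[N:5](C)O` is one neutral molecule, and you can start reading it at the carbonyl carbon C6. That atom has three neighbours: O2, joined to it by the double bond, then C4 and N5, each joined to it by a single bond. Now take those two neighbours in turn. C4 carries a cyano group and a double bond to an imine nitrogen, and that nitrogen bears a hydrogen. N5 carries a methyl group and a hydroxyl group. You can see that C6 is the one atom linking C4 and N5 in the reactant; they have no direct bond to each other.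

How do the reacting atoms stand at the saddle point? C4, C6 and N5, three of the four labelled atoms, form a ring there, and C6-O2, one of the bonds that change, lies outside that ring.

And what comes out on the right? Two molecules do. C6 and O2 leave as carbon monoxide, `[C-:6]#[O+:2]`, with a formal negative charge on C6 and a formal positive charge on O2. Behind them stands `[H]/N=[C:4](/C#N)[N:5](C)O`, where the new N5-C4 bond links the atoms that C6 once held apart, and C4 now bears N5 in place of C6.

Counted from the minimum at the reactant end of the path: electronic energies, gas phase, geometries from B3LYP-D3(BJ)/def2-SVP throughout. -0.7 kcal/mol: by so much this step's barrier moves from B3LYP/def2-SVP, 77.4 kcal/mol, to B3LYP-D3(BJ)/def2-SVP, 76.7 kcal/mol. The 58 steps of its class computed alike show -0.6 kcal/mol in the median for that change, eight of ten between -1.3 kcal/mol and -0.1 kcal/mol: this step lies inside that span. Add the class's median to a barrier at B3LYP/def2-SVP: in eight of ten or more of these steps the sum lay within 0.7 kcal/mol of the barrier at B3LYP-D3(BJ)/def2-SVP; on a next step of the class allow for as much. For this step too the sum came within the allowance: 76.8 kcal/mol, 0.1 kcal/mol from its barrier at B3LYP-D3(BJ)/def2-SVP; with nothing added the two barriers lie 0.7 kcal/mol apart; this step is itself among the 58 steps counted.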